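The ring of atoms in which the bonds change has six members at the saddle point, and it can be traced on the reaction as drawn: `N#C[C:2]([CH:6]=[CH2:1])=[CH2:7].CCOC(=O)[C:4]#[CH:5]>>CCOC(=O)[C:4]1=[CH:5][CH2:7][C:2](C#N)=[CH:6][CH2:1]1`. Walk round it from C1 through C6, C2, C7, C5 and C4, then back to C1. C1, C6, C2 and C7 belong to one molecule, which carries the cyano group on C2. C4 and C5 are the two alkyne carbons of the other molecule; C4 bears the ester group and C5 bears a hydrogen. Read the two sides against each other and two bonds must form, C1-C4 and C7-C5. C2-C7 drops to a single bond, C1-C6 drops to a single bond, and C6-C2 rises to a double bond. C4-C5 is drawn triple on the left and double on the right. The product holds a ring of six carbons, with the ester group on C4 and the cyano group on C2. The step drawn here, read from left to right, is a Diels-Alder reaction with an alkyne as the dienophile. Turning an acyl group about its bond to the alkyne carbon can give more than one saddle point, and only one of them is given here, so its barrier is not shown to be the lowest; in a check of twelve reactions of ester and ketone alkynes (b3lyp-d3bj with def2-svp, three starts each, one group turned) two or three were found, the next about as high as the lowest on ten.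

The saddle point and the minima on both sides were optimised at B3LYP-D3(BJ)/def2-SVP. Every other level here is a single point on those structures. How high is the barrier for this step? How far does that number differ from one level to another? And what reaction energy goes with the step? The level is B3LYP-D3(BJ)/def2-SVP in the gas phase, the energies are given in electronic energy and a barrier is counted from the separated molecules, unless something else is named.

Take the shifts one level at a time. Start with the change of basis set alone: in electronic energy in the gas phase, the change from B3LYP-D3(BJ)/def2-SVP to B3LYP-D3(BJ)/6-31G(d)//B3LYP-D3(BJ)/def2-SVP lowers the barrier, counted from the separated molecules, by 1.1 kcal/mol. The next single point changes functional and basis set at once: in electronic energy in the gas phase, the change from B3LYP-D3(BJ)/def2-SVP to ωB97M-V/def2-TZVP//B3LYP-D3(BJ)/def2-SVP raises the barrier, counted from the separated molecules, by 6.5 kcal/mol. For the third single point, in electronic energy in the gas phase, the change from B3LYP-D3(BJ)/def2-SVP to ωB97X-D/def2-TZVP//B3LYP-D3(BJ)/def2-SVP raises the barrier, counted from the separated molecules, by 6.8 kcal/mol.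

With those shifts told, the barriers themselves can stand in the same order. The optimised structures give an 11.2 kcal/mol barrier above the separated molecules, in electronic energy at B3LYP-D3(BJ)/def2-SVP in the gas phase. The change of basis set yields a 10.1 kcal/mol barrier above the separated molecules, in electronic energy at B3LYP-D3(BJ)/6-31G(d)//B3LYP-D3(BJ)/def2-SVP in the gas phase. The next single point has a 17.7 kcal/mol barrier above the separated molecules, in electronic energy at ωB97M-V/def2-TZVP//B3LYP-D3(BJ)/def2-SVP in the gas phase. The third comes out with an 18.0 kcal/mol barrier above the separated molecules, in electronic energy at ωB97X-D/def2-TZVP//B3LYP-D3(BJ)/def2-SVP in the gas phase.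

Now the reaction energies, from the two starting molecules to the ring product, in that same order. The optimised structures give a -76.0 kcal/mol reaction energy between the separate, relaxed molecules of the two sides, in electronic energy at B3LYP-D3(BJ)/def2-SVP in the gas phase. The change of basis set yields a -76.1 kcal/mol reaction energy between the separate, relaxed molecules of the two sides, in electronic energy at B3LYP-D3(BJ)/6-31G(d)//B3LYP-D3(BJ)/def2-SVP in the gas phase. The next single point has a -72.6 kcal/mol reaction energy between the separate, relaxed molecules of the two sides, in electronic energy at ωB97M-V/def2-TZVP//B3LYP-D3(BJ)/def2-SVP in the gas phase. The third comes out with a -73.4 kcal/mol reaction energy between the separate, relaxed molecules of the two sides, in electronic energy at ωB97X-D/def2-TZVP//B3LYP-D3(BJ)/def2-SVP in the gas phase.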